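Nothing here is taken on trust, so begin with the drawing: `Clc1ccc([C:5]2=[CH:6][C@H:3]3O[C@@H:4]2[CH:2]=[CH:7]3)cc1>>Clc1ccc([C:5]#[CH:6])cc1.o1[cH:3][cH:7][cH:2][cH:4]1`. C5 carries a chlorophenyl ring, and C6, its partner across a double bond, carries a single hydrogen. C5 is bonded to the bridgehead C4, and C6 is bonded to the bridgehead C3. Both bridgeheads hold the ring oxygen between them, and each bears one hydrogen. From C3 the cage runs on to C7 and from C4 to C2, and C2 and C7 share its second double bond. Two bonds must break, C3-C6 and C4-C5. On the right stand a chlorophenyl alkyne, with C5 and C6 triply bonded, and a furan, a ring of five atoms holding C2, C3, C4, C7 and the oxygen.

As drawn, from left to right, this step is a retro-Diels-Alder loss of an alkyne from a 7-oxanorbornadiene to a furan.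

The forecaster reasoned that the fragmentation should be uphill in electronic energy, so the transition state should come late and resemble the products. It guessed a figure for the barrier on the assumption that moderate heating should suffice. The forecaster argued that stretching C4-C5 would put radical or anionic character on C5, and that the chlorophenyl ring could delocalize it. With only a hydrogen, C6 should gain nothing comparable. The forecaster concluded that C4-C5 should change first and that C3-C6 should lag. It expected one stage, with a single transition state and no intermediate.

Now the calculation. What follows is electronic energy at B3LYP-D3(BJ)/def2-SVP in the gas phase wherever nothing else is named, with each barrier counted from the minimum at the reactant end of the path. By bond order is meant the Wiberg bond order in the IAO basis.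

What do C3-C6 and C4-C5 look like on the climb? At 50% of the stretch of the path in which the bonds change the electronic energy at B3LYP-D3(BJ)/def2-SVP in the gas phase is 35.0 kcal/mol above the minimum at the reactant end of the path, with C3-C6 at 1.89 Å (bond order 0.58), C4-C5 at 2.35 Å (0.33).

Where is the transition state? The transition state lies at 54% of the stretch of the path in which the bonds change.

How high is it? That saddle point carries a barrier of 35.3 kcal/mol in electronic energy above the minimum at the reactant end of the path at B3LYP-D3(BJ)/def2-SVP in the gas phase. Beside it stands a barrier of 41.8 kcal/mol in electronic energy above the minimum at the reactant end of the path at ωB97M-V/def2-TZVP//B3LYP-D3(BJ)/def2-SVP in the gas phase. The blind forecast of 29.0 kcal/mol for the barrier in electronic energy above the minimum at the reactant end of the path at B3LYP-D3(BJ)/def2-SVP in the gas phase lies 6.3 kcal/mol under the calculated value.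

And where does that leave the saddle point between the two ends? The blind forecast that the transition state would be late does not hold: judged by how far the bond changes have come, the transition state is central.

Which of C4-C5 and C3-C6 moves first? The forecast that C4-C5 would change before C3-C6 along the path holds: along the path C4-C5 changes before C3-C6. C4-C5 is half changed at 38% of the stretch of the path in which the bonds change, and C3-C6 is half changed at 56% of that stretch. At the saddle point itself, at the transition state, C3-C6 is less advanced than C4-C5.

Do the changes split into separate stages? The blind forecast that the path would run in one stage holds: along the path the bonds change in one stage.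

What is left of C3-C6 and C4-C5 past the saddle point? At 74% of the stretch of the path in which the bonds change the electronic energy at B3LYP-D3(BJ)/def2-SVP in the gas phase is 30.1 kcal/mol above the minimum at the reactant end of the path, with C3-C6 at 2.19 Å (bond order 0.23), C4-C5 at 2.55 Å (0.12).

The point at 74% of that stretch is not the path's end: its energy stands 24.1 kcal/mol above the minimum at the product end of the path. The calculation gives a 6.0 kcal/mol reaction energy in electronic energy between the minima at the two ends of the path at B3LYP-D3(BJ)/def2-SVP in the gas phase.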